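Note to self: how far can the median barrier of a class stand in for the barrier of one reaction that belongs to it? Work it through on one case, structures before numbers.

The reactant is `C[C:6](C(O)[CH:2]([C:8](=O)O)[NH2:7])=[O:3]`, the product `[H]/[N:7]=[CH:2]/C(O)[C:6](C)([OH:3])[C:8](=O)O`. Reading the reactant: C2 carries the amino nitrogen N7 and the carboxyl carbon C8. One carbon along the chain, past the carbon that bears a hydroxyl group, sits the ketone carbon C6 with its oxygen O3 and a methyl group. In the product the carboxyl group stands on C6, O3 holds the former H7, and C2 is left as an imine carbon. So two bonds form and two break. C8-C6 forms and O3-H7 forms. C2-C8 breaks and N7-H7 breaks. C2-N7 rises to a double bond, and C6-O3 drops to a single bond. The reacting atoms form a ring of six atoms at the transition state.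

What makes this reaction one of a class, and over which reactions are the numbers of that class counted?

The class is defined by the bonds that form, break and change their bond order (C8-C6 and O3-H7 form, C2-C8 and N7-H7 break, and C2-N7 and C6-O3 change their bond order), by one reactant molecule and by the RGD1 data set, computed anew at B3LYP-D3(BJ)/def2-SVP; nothing else is shared by rule. The numbers of the class are counted over 47 of the reactions of this class from the RGD1 data set that we have computed anew, each with a path of our own that joins its two ends.

Convention for the energies: barriers are counted from the minimum at the reactant end of the path; unless something else is named they are given in electronic energy, in the gas phase, at ωB97M-V/def2-TZVP//B3LYP-D3(BJ)/def2-SVP.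

How close does such a card come over its own members? The test of the card on itself yields a mean absolute error of 12.1 kcal/mol for the card's own estimate of the barrier in electronic energy (the median of the other members), each member left out in turn.

Now the anchor. The card has a median barrier of the class of 69.4 kcal/mol in electronic energy above the minimum at the reactant end of the path. Toward the bottom of the spread it has a 10th-percentile barrier of the class of 50.7 kcal/mol.

What does that make for this reaction? As it turned out, the class card's estimate of 69.5 kcal/mol for the barrier in electronic energy above the minimum at the reactant end of the path at ωB97M-V/def2-TZVP//B3LYP-D3(BJ)/def2-SVP in the gas phase, made without this reaction, came out 7.4 kcal/mol too high.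

The case's own energies next. The path through the saddle point has a barrier of 62.1 kcal/mol in electronic energy above the minimum at the reactant end of the path at ωB97M-V/def2-TZVP//B3LYP-D3(BJ)/def2-SVP in the gas phase. Between its ends the calculation finds a reaction energy of 10.1 kcal/mol in electronic energy between the minima at the two ends of the path at ωB97M-V/def2-TZVP//B3LYP-D3(BJ)/def2-SVP in the gas phase.

Lengths, same game. Where do the two carbon-carbon distances lie across the card? It has a median C8-C6 length of 1.97 Å at the transition states of the class and a median C2-C8 length of 2.38 Å. Its spread includes a 90th-percentile C2-C8 length of 2.52 Å and a 10th-percentile N7-H7 length of 1.05 Å.

How do the length estimates do for this reaction? For the migrating carboxyl carbon, the class card's estimate of 1.97 Å for C8-C6 at the transition state, made without this reaction, came out 0.13 Å too short, and the class card's estimate of 2.39 Å for C2-C8 at the transition state, made without this reaction, came out 0.01 Å too long. For the hydrogen, the class card's estimate of 1.57 Å for O3-H7 at the transition state, made without this reaction, came out exactly right, and the class card's estimate of 1.08 Å for N7-H7 at the transition state, made without this reaction, came out exactly right. The optimised saddle point itself has lengths of 2.10 Å for C8-C6 and 1.57 Å for O3-H7 and 2.38 Å for C2-C8 and 1.08 Å for N7-H7 at the transition state.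

Which of the four bonds has come furthest there? For the wording, by bond order is meant the Wiberg bond order in the IAO basis, at B3LYP-D3(BJ)/def2-SVP. On the carbon side, C2-C8 is further along than C8-C6 at the transition state. Against the hydrogen transfer, at the transition state, O3-H7 is less advanced than C8-C6, and at the transition state, N7-H7 and O3-H7 are about equally far along. As for its place on the path, the transition state is central.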